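Bonds to track in `S(c1ccccc1)(=O)(=O)c1c[c:5](c(c(OCC)n1)Cl)[O-:6].C[CH2:2][Br:9]>>O=S(c1c[c:5](c(Cl)c(n1)OCC)[O:6][CH2:2]C)(=O)c1ccccc1.[Br-:9]`: O6-C2 forms and C2-Br9 breaks. The change drawn is a substitution of halide by an aryloxide. Now the structures. O6 carries the formal negative charge and is bonded to ring carbon C5. One ring neighbour of C5 bears chlorine and the other bears hydrogen. Elsewhere on the ring sit a ring nitrogen, an ethoxy group and a phenylsulfonyl group. C2 is a methylene carbon holding a methyl group and Br9, and O6 has to attach at that carbon. Open points for me: how long are the two reacting bonds at the transition state, what angle do O6, C2 and Br9 make there, which partner gives electrons, how high does the barrier lie, and how do the two sides compare in energy?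

On the reactant side, the bromoethane has C2-Br9 of length 1.98 Å in the path's first minimum. The saddle point shows O6-C2 at 2.00 Å and C2-Br9 at 2.49 Å at the saddle, with O6-C2-Br9 at 164° at the saddle. The new bond, once made, has O6-C2 of length 1.45 Å at the product end of the path.

Bond orders next. For these, bond orders (Wiberg) and charges are from GFN2-xTB. The optimised saddle point shows an O6-C2 bond order of 0.33 in the transition state and a C2-Br9 bond order of 0.51. What about the bond from O6 into the ring? The same structure has a C5-O6 bond order of 1.40.

Which partner gives electrons? The substrate has given up charge at the saddle point, and the bromoethane has taken up charge at the saddle point.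

Energies now. A neural network potential named OrbMol v2 produced coordinates and energies. For what comes next, the scale is gas-phase free energy (298 K, 1 atm, low modes after Grimme), from the separate molecules, if nothing else is said. How high is the saddle point? The climb comes out as a barrier that comes to 22.3 kcal/mol. And the two sides? The computation shows a 7.7 kcal/mol reaction energy between the separated, relaxed molecules of the two sides. The path was traced from one starting conformer. The potential imitates ωB97M-V/def2-TZVPD. In a polar solvent, which stabilises the halide ion, such an alkylation as a rule runs downhill; the uphill reaction energy holds for the gas phase.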